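Here is the problem as it is set. You are given the step `C=[C:9](C)/[C:8](N)=[CH:5]\[CH:2]=O>>C=[C:9](C)[CH:2]=O.N[C:8]#[CH:5]`. How high is the barrier, and how long are C9-C2, C8-C9 and C2-C5 at the transition state? For the convention, barriers are counted from the minimum at the reactant end of the path; unless something else is named they are given in electronic energy, in the gas phase, at ωB97M-V/def2-TZVP//B3LYP-D3(BJ)/def2-SVP.

Start with the drawing. The formyl carbon C2 hangs on C5, and C5 is doubly bonded to C8, which bears the amino group and the isopropenyl carbon C9. What has to happen? C9-C2 forms, C8-C9 breaks and C2-C5 breaks. The products are `C=[C:9](C)[CH:2]=O` and `[CH:5]#[C:8]N`. The reacting atoms C9, C8, C5 and C2 close a ring of four atoms at the transition state.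

What would you say with nothing but the structures? The forecaster reasoned that a four-centre shift of this kind lacks a good orbital pathway, so the barrier should be large. It thought that the amino group and the neighbouring methylene would help only to a limited degree. The forecaster pictured a late transition state. It expected C8-C9 to be stretched beyond a normal single bond but still in contact. It expected C9-C2 to be somewhat shorter than that, since the migrating carbon should already be attached to C9 before C5 lets it go.

Now the numbers. The climb comes out as a barrier in electronic energy above the minimum at the reactant end of the path at ωB97M-V/def2-TZVP//B3LYP-D3(BJ)/def2-SVP in the gas phase that comes to 99.8 kcal/mol. On the height, the blind forecast of 65.0 kcal/mol for the barrier in electronic energy above the minimum at the reactant end of the path at ωB97M-V/def2-TZVP//B3LYP-D3(BJ)/def2-SVP in the gas phase lies 34.8 kcal/mol under the calculated value. The other end of the path lies at a reaction energy of 46.4 kcal/mol in electronic energy between the minima at the two ends of the path at ωB97M-V/def2-TZVP//B3LYP-D3(BJ)/def2-SVP in the gas phase.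

And the geometry? The optimised saddle point has C9-C2 at 1.72 Å and C8-C9 at 2.05 Å and C2-C5 at 1.56 Å at the transition state. For the new bond, the forecast of 2.10 Å for C9-C2 is 0.38 Å longer than the calculated value. The forecast of 2.20 Å for C8-C9 is 0.15 Å longer than the calculated value and counts as a hit.

How far has each bond come? A word on definitions: the charges are IAO charges and the bond orders are of Wiberg's kind, in the IAO basis, at B3LYP-D3(BJ)/def2-SVP. By that count C9-C2 stands at 68% of its change in bond order at the transition state, C8-C9 stands at 67% of its change in bond order and C2-C5 stands at 27% of its change in bond order. As to the sequence, along the path C9-C2 and C8-C9 change together, and along the path C8-C9 changes before C2-C5. Which motion carries you over the top? In the mode with a single imaginary frequency of 668i cm-1, C8-C9 makes up 59% of the stretching of the three forming and breaking bonds in the imaginary mode.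

Answer: a barrier of 99.8 kcal/mol in electronic energy above the minimum at the reactant end of the path at ωB97M-V/def2-TZVP//B3LYP-D3(BJ)/def2-SVP in the gas phase; C9-C2 at 1.72 Å and C8-C9 at 2.05 Å and C2-C5 at 1.56 Å at the transition state.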